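Notes on this step, for later. The forecaster could see the drawn structures, the list of bonds that change, the level and the medium; it could see no number from the calculation. The drawing it worked from: `C[N:6](N[C:4](O)=[CH2:1])[CH3:7]>>C[N-:6]/[NH+]=[C:4](/O)[CH2:1][CH3:7]`. On the left, N6 carries two methyl groups, one of them C7, and it is bonded to the other nitrogen. That nitrogen is bonded to C4, which bears the hydroxyl group and a double bond to the methylene carbon C1. On the right, C7 is bonded to C1, N6 carries a formal negative charge, and the other nitrogen carries a formal positive charge and a double bond to C4. So C7-C1 forms, C7-N6 breaks and C4-C1 drops to a single bond.

The forecaster pictured a saturated carbon passing between the leaving nitrogen and the receiving carbon. It thought that a methyl group would migrate poorly in such a shift. The forecaster argued that the migrating carbon would have to become nearly planar, with both partial bonds long and weak. It expected some help from a nucleophilic C1 and from a tolerable leaving group at N6, but it concluded that neither would make up for poor orbital overlap in the bridged arrangement. The forecaster reasoned that charge separation in the product would be costly, and it expected that cost to pull the transition state toward the product. It argued that the bridged geometry would force both distances to be long and similar, and it judged the transition state central. It guessed one figure for the barrier and one length each for C7-C1 and C7-N6.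

On to the calculation. The level is ωB97M-V/def2-TZVP//B3LYP-D3(BJ)/def2-SVP in the gas phase and the energies are given in electronic energy, unless something else is named; a barrier is counted from the minimum at the reactant end of the path. The saddle point on this path has a single imaginary frequency of 595i cm-1. Its height is the next thing to ask about. The calculation gives a 77.1 kcal/mol barrier in electronic energy above the minimum at the reactant end of the path at ωB97M-V/def2-TZVP//B3LYP-D3(BJ)/def2-SVP in the gas phase. The blind forecast of 55.0 kcal/mol for the barrier in electronic energy above the minimum at the reactant end of the path at ωB97M-V/def2-TZVP//B3LYP-D3(BJ)/def2-SVP in the gas phase was 22.1 kcal/mol too low. Across the whole step the path spans an 18.9 kcal/mol reaction energy in electronic energy between the minima at the two ends of the path at ωB97M-V/def2-TZVP//B3LYP-D3(BJ)/def2-SVP in the gas phase.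

Now the geometry, beginning with the breaking bond. The reactant end has C7-N6 measuring 1.45 Å at the reactant end of the path. The optimised saddle point has C7-N6 measuring 2.23 Å at the transition state. The forecast of 2.05 Å for C7-N6 was 0.18 Å too short. For the new bond, the reference is C7-C1 measuring 1.54 Å at the product end of the path. The saddle point itself has C7-C1 measuring 2.21 Å at the transition state. The forecast of 2.15 Å for C7-C1 was 0.06 Å too short, which counts as a hit.

Next, the electronic picture. The bond orders are of Wiberg's kind, in the IAO basis and the charges are IAO charges, at B3LYP-D3(BJ)/def2-SVP. The saddle point carries C7-C1 with a bond order of 0.47 at the transition state, C7-N6 with a bond order of 0.45 and C4-C1 with a bond order of 1.40. Charges next, atom by atom. The reactant end holds -0.15 e on N6 at the reactant end of the path, -0.28 e on C7 and -0.50 e on C1. The saddle point holds -0.32 e on N6 at the transition state, -0.38 e on C7 and -0.37 e on C1. The imaginary mode moves the same atoms: of the stretching of the two forming and breaking bonds in the imaginary mode, C7-C1 makes up 65%.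

How far each bond has come is the remaining question. C7-C1 has covered 46% of the way to its product bond order at the transition state, and C7-N6 has covered 57% of the way to its product bond order. On average the two forming and breaking bonds stand at 51% of their change in bond order, with a synchronicity of 0.90 at the transition state. Along the path the bonds change in one stage. The blind forecast that the transition state would be central holds: the saddle point is central.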